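Start with the frontier orbitals of the two molecules in this step: `FC(F)(F)[C:6]([CH:9]=[CH2:1])=[CH2:7].O=[N+]([O-])[C:5]1=[CH:8]CCC1>>O=[N+]([O-])[C@@:5]12CCC[C@@H:8]1[CH2:1][CH:9]=[C:6](C(F)(F)F)[CH2:7]2`. Here, partner A is `[CH2:1]=[CH:9][C:6](=[CH2:7])C(F)(F)F`, which bears C1, C6, C7 and C9, and partner B is `O=[N+]([O-])[C:5]1=[CH:8]CCC1`, which bears C5 and C8.

What does each partner offer? Partner A has the HOMO of partner A at -7.2 eV at B3LYP-D3(BJ)/def2-SVP and the LUMO of partner A at -1.5 eV at B3LYP-D3(BJ)/def2-SVP. Partner B has the HOMO of partner B at -7.7 eV at B3LYP-D3(BJ)/def2-SVP and the LUMO of partner B at -2.4 eV at B3LYP-D3(BJ)/def2-SVP.

Which filled orbital stands closer to the empty orbital of the other molecule? The gap from the HOMO of partner B to the LUMO of partner A at B3LYP-D3(BJ)/def2-SVP, 6.1 eV, is larger than the gap from the HOMO of partner A to the LUMO of partner B at B3LYP-D3(BJ)/def2-SVP, 4.8 eV.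

The step drawn here, read from left to right, is a Diels-Alder reaction. The group on the reacting carbon of the ring sits under the diene's two inner atoms, and the ring that holds the reacting double bond points away from them.

What has to change in the drawn structures? Two new bonds must form, C1-C8 and C7-C5, so a new six-membered ring closes. C1-C9, C6-C7 and C8-C5 each drop to a single bond, and C9-C6 rises to a double bond.

Which groups stand on these atoms? C1 and C7 are the two methylene ends of partner A, and C6 bears the trifluoromethyl group. C5 bears the nitro group, and C8 bears one hydrogen. C5 and C8 belong to a five-membered ring, which stays in the product and is fused to the new ring.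

How long are the two forming bonds at the transition state? C1-C8 at the transition state, 2.20 Å, is shorter than C7-C5, 2.38 Å.

How far has each of them come? For this question, the bond orders are of Wiberg's kind, in the IAO basis and the charges are IAO charges, at B3LYP-D3(BJ)/def2-SVP. In the optimised structure, the bond order of C1-C8 at the transition state, 0.36, is larger than that of C7-C5, 0.26. On average the two forming bonds stand at 31% of their change in bond order at the transition state, and the structure has a synchronicity of 0.83 at the transition state.

What has happened meanwhile to the bonds of the old framework? The calculation finds a C1-C9 bond order of 1.53 at the transition state, a C6-C7 bond order of 1.55 and a C8-C5 bond order of 1.44. The central bond of partner A stands at a C9-C6 bond order of 1.29.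

Where does this structure lie between the two ends? The saddle point is early, and the path runs in one stage.

Which partner gives electrons on the way there? Partner A has given up 0.07 e of charge at the transition state, and partner B has taken up 0.07 e of charge at the transition state.

How high is the climb? From here on, what follows is free energy (low modes after Grimme, 1 M) at ωB97M-V/def2-TZVP on geometries from B3LYP-D3(BJ)/def2-SVP in the gas phase, with each barrier counted from the separated molecules, wherever nothing else is named. For this step the calculation arrives at a 29.8 kcal/mol barrier in free energy (low modes after Grimme, 1 M) above the separated molecules at ωB97M-V/def2-TZVP//B3LYP-D3(BJ)/def2-SVP in the gas phase.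

What does it cost, in electronic energy, to bend each partner into shape? The electronic distortion energy of partner B at B3LYP-D3(BJ)/def2-SVP in the gas phase, 10.0 kcal/mol, is smaller than that of partner A, 16.4 kcal/mol.

How does the attraction between the bent partners enter? The 16.4 kcal/mol of electronic energy to distort partner A, the 10.0 kcal/mol of electronic energy to distort partner B and the electronic interaction energy of -18.2 kcal/mol between them add up to the barrier of 8.2 kcal/mol in electronic energy above the separated molecules at B3LYP-D3(BJ)/def2-SVP in the gas phase.

Where does the step end? Its balance is a -32.1 kcal/mol reaction energy in free energy (low modes after Grimme, 1 M) between the separate, relaxed molecules of the two sides at ωB97M-V/def2-TZVP//B3LYP-D3(BJ)/def2-SVP in the gas phase.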